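In `C[CH:2]1[O:1][C:3](=O)[CH:7]1N>>C/[CH:2]=[CH:7]\N.O=[C:3]=[O:1]` two bonds have to be broken, C7-C3 and C2-O1, and two single bonds have to become double bonds, C2-C7 and C3-O1. This step is classed by the bonds that change in it: a carbon-carbon bond breaks, a carbon-oxygen bond breaks, a carbon-carbon single bond becomes a double bond and a carbon-oxygen single bond becomes a double bond; the other members are steps that start from one molecule, taken from two public data sets and computed anew, that share this pattern. In the steps of one class the same bonds change and the same ones share an atom; the members have at most 9 non-hydrogen atoms. The reactant is a four-membered lactone, whose ring runs from O1 through C3, C7 and C2 back to O1. C3 is the carbonyl carbon: it bears an exocyclic oxygen through a double bond and the ring oxygen O1 through a single bond. C2 carries a methyl group and one hydrogen beside its ring bonds to O1 and C7. C7 carries an amino group and one hydrogen beside its ring bonds to C2 and C3. The loss of C7-C3 and C2-O1 opens the ring at two places and gives two molecules. One of them is carbon dioxide, made up of C3, O1 and the exocyclic oxygen: C3-O1 rises to a double bond, and C3 now bears two double bonds to oxygen. The other is an enamine in which C2-C7 rises to a double bond, and the methyl group on C2 and the amino group on C7 stand cis as drawn. At the saddle point the reacting atoms form a ring of four atoms. B3LYP-D3(BJ)/def2-SVP, gas phase, for energies, geometries and harmonic frequencies alike; in this class one molecule passes through the saddle point, and both barriers count from the minimum at the reactant end of the path. The zero-point energy is the vibrational energy left at absolute zero; the saddle point's share less the starting point's is added to the electronic barrier. In electronic energy the barrier is 37.6 kcal/mol, with zero-point energy 34.9 kcal/mol: this step's correction comes to -2.7 kcal/mol. 90 of this class's steps give a median correction of -3.1 kcal/mol; their middle four fifths span -4.0 kcal/mol to -2.4 kcal/mol; the step told here lies inside that range. A margin of 0.9 kcal/mol around the electronic barrier less 3.1 kcal/mol took in at least four in five of these steps: keep it for a further step. For this step the median correction gives 34.5 kcal/mol, the computed barrier 34.9 kcal/mol: a gap of 0.4 kcal/mol, inside the margin.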